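Notes to self on the rearrangement `Clc1ccc([C@@H:4]([C:5]#[CH:8])[O:9][CH:7]=[CH2:2])cc1>>Clc1ccc([CH:4]=[C:5]=[CH:8][CH2:2][CH:7]=[O:9])cc1`. Start with what sits where in `Clc1ccc([C@@H:4]([C:5]#[CH:8])[O:9][CH:7]=[CH2:2])cc1`. C4 is the crowded centre of attention: it carries the chlorophenyl ring, the ethynyl group through C5, and the ether oxygen O9. On the other side of O9 hangs a vinyl group, C7 bonded to the oxygen and C2 as its methylene end. C8 is the terminal alkyne carbon and bears only a hydrogen. In `Clc1ccc([CH:4]=[C:5]=[CH:8][CH2:2][CH:7]=[O:9])cc1` the oxygen has left C4 and sits on C7 as an aldehyde, while C4, C5 and C8 make up an allene that is attached to the ring at C4.

Bookkeeping from the drawings. C2-C8 forms. O9-C4 breaks. C7-O9 rises to a double bond, and so does C4-C5. C2-C7 drops to a single bond. The triple bond between C5 and C8 goes to a double bond. The reacting atoms C4, C5, C8, C2, C7 and O9 form a ring of six atoms at the transition state.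

What one would say from the structures alone, before any number. The forecaster reasoned that this is a pericyclic shift around that ring. It expected a single transition state with no intermediate, so the path should run in a single stage. The forecaster argued that the aryl group on C4 would stabilise positive or radical character growing there, and that the oxygen would readily take up electron density as the carbonyl forms. O9-C4 should therefore stretch before C2-C8 makes progress. For the barrier, the forecaster thought that bending the linear alkyne toward the allene would add cost relative to allyl analogues. It expected the aryl group and the energy released on forming the products to pull the value down again. The transition state should in its view be central, neither reactant-like nor product-like.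

Conventions for everything below: energies are given in electronic energy at B3LYP-D3(BJ)/def2-SVP in the gas phase, unless something else is named, and a barrier is counted from the minimum at the reactant end of the path. Also, by bond order is meant the Wiberg bond order in the IAO basis.

Now along the path, watching the two sigma bonds. Near the reactant end of the stretch, look at the distance between the two terminal carbons and at the ether bond on C4: 4% into the stretch of the path in which the bonds change, the electronic energy at B3LYP-D3(BJ)/def2-SVP in the gas phase stands at 12.4 kcal/mol above the minimum at the reactant end of the path; C2-C8 is 2.79 Å long (bond order 0.03), O9-C4 is 1.48 Å long (0.85).

Where does the top of the hill lie? The transition state lies at 39% of the stretch of the path in which the bonds change. On that placement, the blind forecast that the transition state would be central does not hold: judged by how far the bond changes have come, the transition state is early.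

The height of the saddle point comes out as a barrier in electronic energy above the minimum at the reactant end of the path at B3LYP-D3(BJ)/def2-SVP in the gas phase that comes to 22.8 kcal/mol. A single point on the same geometry gives a barrier in electronic energy above the minimum at the reactant end of the path at ωB97M-V/def2-TZVP//B3LYP-D3(BJ)/def2-SVP in the gas phase that comes to 29.5 kcal/mol. Against the first of these values, the blind forecast of 27.0 kcal/mol for the barrier in electronic energy above the minimum at the reactant end of the path at B3LYP-D3(BJ)/def2-SVP in the gas phase came out 4.2 kcal/mol too high.

Do the two sigma bonds change together or one after the other? Check each bond's midpoint: O9-C4 is half changed at 37% of the stretch of the path in which the bonds change, and C2-C8 is half changed at 60% of that stretch. Turning to the sequence: the blind forecast that O9-C4 would change before C2-C8 along the path holds: along the path C2-C8 lags behind O9-C4. The forecast that the path would run in one stage holds: along the path the bonds change in one stage.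

What remains is the product end, where the thing to look at is the new carbon-carbon link and the gap between the oxygen and C4: 96% into the stretch of the path in which the bonds change, the electronic energy at B3LYP-D3(BJ)/def2-SVP in the gas phase stands at 11.6 kcal/mol below the minimum at the reactant end of the path; C2-C8 is 1.63 Å long (bond order 0.91), O9-C4 is 2.37 Å long (0.04).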